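The methoxy member: `C[C:2]#[N+:1][O-:5].CO/[CH:6]=[CH:7]\C>>CO[C@H:6]1[C:2](C)=[N:1][O:5][C@H:7]1C`

The chloro member: `C[C:2]#[N+:1][O-:5].C/[CH:7]=[CH:6]\Cl>>C[C:2]1=[N:1][O:5][C@@H:7](C)[C@H:6]1Cl`

One class holds both reactions shown: taken from left to right as drawn, either one is a 1,3-dipolar cycloaddition of a nitrile oxide to an alkene.

The one change between the two structures: the methoxy group of the methoxy member is a chloro group in the chloro member. On the left of each reaction stand two molecules: the nitrile oxide, a chain C2, N1, O5 with a triple bond C2-N1, a formal plus on N1 and a formal minus on O5; and an alkene with a double bond C6-C7. On the right stands one molecule, a five-membered ring running C2, N1, O5, C7, C6, with no formal charges. For both members the new bonds are the same: C2-C6 forms and O5-C7 forms. No pair of atoms loses its bond entirely: C6-C7 drops to a single bond, and C2-N1 is a double bond on the right. The changed group sits on C6 on both sides, directly on an atom whose bonds change: on the left at one end of the alkene double bond, on the right on the ring carbon joined to C2 and C7.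

Lower means more negative or less positive, and a lower member is named only where the two differ by more than 1.0 kcal/mol; gas phase and electronic energy are common to the four reaction energies; for both members the reaction energy is taken between the separate, relaxed molecules of the two sides, right-hand side less left-hand side; the same structures, those optimised at B3LYP-D3(BJ)/def2-SVP, are used at both levels.

For the reaction energy at B3LYP-D3(BJ)/def2-SVP the calculation returns -39.5 kcal/mol for the methoxy member and -43.0 kcal/mol for the chloro member; the chloro member's reaction energy is the lower of the two, by 3.5 kcal/mol.

At ωB97M-V/def2-TZVP, -46.4 kcal/mol is computed as the reaction energy of the methoxy member, -49.0 kcal/mol as that of the chloro member: the chloro member is lower in reaction energy by 2.6 kcal/mol.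

Subtracting the methoxy member's reaction energy from the chloro member's gives the energy of a formal exchange: the chloro member's reaction forwards, the methoxy member's backwards.

On going from B3LYP-D3(BJ)/def2-SVP to ωB97M-V/def2-TZVP the reaction energy of the methoxy member shifts by -6.9 kcal/mol, the one of the chloro member by -6.0 kcal/mol; the difference reads -3.5 kcal/mol at B3LYP-D3(BJ)/def2-SVP and -2.6 kcal/mol at ωB97M-V/def2-TZVP and so changes by 0.9 kcal/mol.

In this class, where 865 pairs of 961 reactions are counted, by size, reaction energies shift by 7.1 kcal/mol in the median and differences change by 0.5 kcal/mol; eight in ten differences change by no more than 1.1 kcal/mol; for the 624 pairs that can be ranked at B3LYP-D3(BJ)/def2-SVP, the ranking at ωB97M-V/def2-TZVP is the same in 542, reversed in none and too close to call in 82; this pair is part of that count.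

On a further pair from this class, the difference at B3LYP-D3(BJ)/def2-SVP serves as the estimate at ωB97M-V/def2-TZVP, to within 1.1 kcal/mol eight times out of ten; the ranking is kept in 542 of 624 ranked pairs; single reaction energies are shifted at least twice as much, 7.1 kcal/mol against 0.5 kcal/mol in the median; agreement between the two settings is counted; the accuracy of either level is a separate matter.

The rule, applied to this pair, misses by 0.9 kcal/mol, within the 1.1 kcal/mol allowed; the ranking is the same both times: the chloro member lies lower at B3LYP-D3(BJ)/def2-SVP and at ωB97M-V/def2-TZVP.

How often such an estimate holds was counted on some computed cases of the class; for further cases it may hold less often.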